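Which bonds have to be made, and which broken, on the way from left to right in this scheme: `C[c:10]1[n:7][n:6][cH:11][n:5][n:9]1.CN(C)/[CH:3]=[CH:8]/C=O>>CN(C)[C@@H:3]1[C@H:11]2[N:6]=[N:7][C@:10](C)([N:9]=[N:5]2)[C@H:8]1C=O`?

As drawn, from left to right, this step is a Diels-Alder reaction of an azine with an alkene.

Take the new bonds now: C10-C8 forms and C11-C3 forms, so two bonds form, each joining a ring carbon of the azine to a carbon of the alkene. And what breaks? As drawn, no bond breaks in this step: every atom of the two molecules is still there in the product, and all four nitrogens stay in it.

Let us take the azine on its own. You have `C[c:10]1[n:7][n:6][cH:11][n:5][n:9]1`, a six-membered ring of two carbons and four nitrogens. Walk round it with the labels: C10, N7, N6, C11, N5, N9, and back to C10. What does each ring carbon bear? C10 bears a methyl group, and C11 bears a hydrogen. Both carbons have nitrogens as ring neighbours: N7 and N9 on C10, N6 and N5 on C11.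

Now the alkene, `CN(C)/[CH:3]=[CH:8]/C=O`. Its double bond is C8-C3. C3 bears a dimethylamino group and a hydrogen, and C8 bears a formyl group and a hydrogen. The drawing puts the dimethylamino group and the formyl group trans across that double bond.

So which end meets which? C10, with its methyl group, joins C8, the carbon with the formyl group. C11, with its hydrogen, joins C3, the carbon with the dimethylamino group.

What does the product look like? You get `CN(C)[C@@H:3]1[C@H:11]2[N:6]=[N:7][C@:10](C)([N:9]=[N:5]2)[C@H:8]1C=O`. C8-C3 drops to a single bond. C10-N9, C10-N7, N5-C11 and N6-C11 each drop to a single bond. N9-N5 and N7-N6 each rise to a double bond. C10 and C11 are now linked by three bridges of two atoms each: N7 and N6, N9 and N5, C8 and C3. Every group stays where it was: the methyl group on C10, the hydrogen on C11, the dimethylamino group on C3 and the formyl group on C8.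

At B3LYP-D3(BJ)/def2-SVP in the gas phase: electronic energies, counted from the complex of the two partners; a bond's progress is the share made of its change in Wiberg bond order between the path's two ends. The step has a barrier of 25.2 kcal/mol and a reaction energy of +9.0 kcal/mol. The saddle point in numbers: C10-C8 1.84 Å (bond order 0.59) and C11-C3 2.37 Å (bond order 0.22). The 422 steps of its class, computed alike, have a median of 42% for how far the two forming bonds have come at the saddle point, and eight of ten lie between 39% and 45%; here it is 45% on the mean: this step lies at the upper edge of that span, within a point of its end. These steps split at their median reaction energy, -5.7 kcal/mol: the more downhill half has its saddle points at a median of 41%, the other half at 44%: in this class the bonds have come less far at the saddle points of the more downhill steps; this step is of the less downhill half. Taken class by class, 167 classes computed alike: the classes' saddle points lie at a median of 26% in the third with the most downhill median reaction energies (-107.9 kcal/mol to -35.0 kcal/mol), 39% in the middle third, 51% in the third at the uphill end (-7.8 kcal/mol to +38.4 kcal/mol); this step's class, at -5.7 kcal/mol, belongs to the last third; for related steps textbooks know this direction, the more downhill the earlier the saddle point, as the Hammond postulate. Eight of ten or more of the steps of this step's class keep within 3 points of its median; allow for as much on a next step of the class; less far the more downhill that next step is. On the same geometries the more reliable ωB97M-V/def2-TZVP gives this step a reaction energy of +0.1 kcal/mol. At ωB97M-V/def2-TZVP the median reaction energy for this step's class would be about -12 kcal/mol in place of -5.7 kcal/mol.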